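In `CC[S-:9]` the sulfur S9 carries the formal negative charge and sits at the end of an ethyl chain. In `Fc1ccc([CH2:8][Br:7])cc1` the carbon C8 is a methylene group bonded to the bromine Br7 on one side and to a benzene ring on the other; a fluorine stands on the ring carbon opposite to the one that bears C8. The drawn products, `CC[S:9][CH2:8]c1ccc(F)cc1` and `[Br-:7]`, show what must happen in this step. S9-C8 forms. C8-Br7 breaks, and the formal charge ends on bromine.

The forecaster reasoned that a soft, polarizable anionic sulfur meeting a primary carbon next to an aromatic ring should face a low barrier. It reasoned that the ring would stabilize the five-coordinate arrangement around the attacked carbon through conjugation. The fluorine was expected to leave the barrier almost unchanged. The forecaster argued that the continuum would stabilize the spread-out charge of the transition state somewhat less than the localized charge on sulfur, which should keep the barrier from being lower still. For the reaction energy, the forecaster thought that the new bond to sulfur would be stronger than the bond to bromine given up. It reasoned that the charge would be well accommodated on the larger halide, so that the step should release energy clearly.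

A convention is needed at this point: what follows is electronic energy at ωB97M-V/def2-TZVP on geometries from B3LYP-D3(BJ)/ma-def2-SVP (with p functions on hydrogen) in a conductor-like polarizable continuum model of acetonitrile wherever nothing else is named, with each barrier counted from the separated molecules; the geometries were optimised in that medium too. For this saddle point the calculation yields a barrier in electronic energy above the separated molecules at ωB97M-V/def2-TZVP//B3LYP-D3(BJ)/ma-def2-SVP (with p functions on hydrogen) in a conductor-like polarizable continuum model of acetonitrile that comes to 3.6 kcal/mol. On the height of the saddle point, the blind forecast of 9.0 kcal/mol for the barrier in electronic energy above the separated molecules at ωB97M-V/def2-TZVP//B3LYP-D3(BJ)/ma-def2-SVP (with p functions on hydrogen) in a conductor-like polarizable continuum model of acetonitrile lies 5.4 kcal/mol over the calculated value. The blind forecast of -25.0 kcal/mol for the reaction energy in electronic energy between the separate, relaxed molecules of the two sides at ωB97M-V/def2-TZVP//B3LYP-D3(BJ)/ma-def2-SVP (with p functions on hydrogen) in a conductor-like polarizable continuum model of acetonitrile lies 16.5 kcal/mol over the calculated value.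

The same saddle point can be quoted in other kinds of energy. As a start, going from electronic energy to electronic energy with zero-point energy at B3LYP-D3(BJ)/ma-def2-SVP (with p functions on hydrogen) in a conductor-like polarizable continuum model of acetonitrile moves the barrier, counted from the separated molecules, by 0.0 kcal/mol, which counts as about the same. Next, going from electronic energy to enthalpy at B3LYP-D3(BJ)/ma-def2-SVP (with p functions on hydrogen) in a conductor-like polarizable continuum model of acetonitrile moves the barrier, counted from the separated molecules, by 0.3 kcal/mol, which counts as about the same. The free energy is a different matter: going from electronic energy to free energy (harmonic, 1 atm) at B3LYP-D3(BJ)/ma-def2-SVP (with p functions on hydrogen) in a conductor-like polarizable continuum model of acetonitrile raises the barrier, counted from the separated molecules, by 11.1 kcal/mol. With the other treatment of the low modes, going from electronic energy to free energy (low modes after Grimme, 1 atm) at B3LYP-D3(BJ)/ma-def2-SVP (with p functions on hydrogen) in a conductor-like polarizable continuum model of acetonitrile raises the barrier, counted from the separated molecules, by 12.2 kcal/mol. The standard state of a free energy for dissolved species is a fixed reference concentration of each solute, in place of the reference pressure used for a gas. Quoted for that state, the optimised structures give a barrier in free energy (harmonic, 1 M) above the separated molecules at ωB97M-V/def2-TZVP//B3LYP-D3(BJ)/ma-def2-SVP (with p functions on hydrogen) in a conductor-like polarizable continuum model of acetonitrile that comes to 12.8 kcal/mol, and the low-mode variant has a barrier in free energy (low modes after Grimme, 1 M) above the separated molecules at ωB97M-V/def2-TZVP//B3LYP-D3(BJ)/ma-def2-SVP (with p functions on hydrogen) in a conductor-like polarizable continuum model of acetonitrile that comes to 13.9 kcal/mol.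

The level of theory remains to be varied on fixed geometries: with the saddle point and the minima on both sides kept as optimised at B3LYP-D3(BJ)/ma-def2-SVP (with p functions on hydrogen), the barrier in electronic energy above the separated molecules in a conductor-like polarizable continuum model of acetonitrile comes to -1.0 kcal/mol at B3LYP-D3(BJ)/ma-def2-SVP (with p functions on hydrogen), -1.8 kcal/mol at B3LYP-D3(BJ)/def2-TZVP, 3.1 kcal/mol at M06-2X/def2-TZVP and 3.6 kcal/mol at ωB97M-V/def2-TZVP.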